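A: Looking at `Cl[c:1]1cc[c:5]([O:7][CH2:3][CH:10]=[CH2:2])[cH:11][cH:4]1` and `Cl[C:1]1=[CH:4][C@H:11]([CH2:2][CH:10]=[CH2:3])[C:5](=[O:7])C=C1`, the forecaster thought at once of an allyl group moving from the ether oxygen to the ring carbon next to it. The drawn structures show the changes. O7-C3 breaks. C11-C2 forms. C2-C10 drops to a single bond, C3-C10 and C5-O7 rise to double bonds, and the ring of the product is a dienone.

B: And the chlorine?

A: It stands on C1. The forecaster reasoned that it would count for little in the electronics.

B: Six reacting atoms in a ring, then. Which arrangement is asked about?

A: The boat. The forecaster expected two things to push the barrier up. It reasoned that the ring would give up its special stabilization, so that the dienone should lie above the ether. It thought that the boat would force eclipsing between the allyl fragment and the ring, and that this should cost extra over a chair.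

B: What did that imply for the place of the saddle point?

A: The forecaster argued that these features should put the transition state midway along the path. It expected the cleavage at oxygen to be the easier event, since the ring would become phenoxide-like. It expected the closure onto a ring carbon to be the harder event. The forecaster pictured a boat with some slack in it, and its two guessed distances should be read with that in mind.

B: Now the calculation. What does the geometry look like?

A: The optimized saddle point has C11-C2 at 2.27 Å and O7-C3 at 2.23 Å at the transition state. The vibrational analysis gives a single imaginary frequency of 336i cm-1.

B: How far have the two bonds come by then?

A: A convention is needed here: by bond order is meant the Wiberg bond order in the IAO basis, by charge the IAO charge, at B3LYP-D3(BJ)/def2-SVP. The calculation finds that O7-C3 has covered 75% of the way to its product bond order at the transition state, while C11-C2 has covered 36% of the way to its product bond order. On the pair as a whole, the two forming and breaking bonds have made 56% of their change in bond order on average.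

B: Does the oxygen pick up charge on the way?

A: The calculation gives -0.33 e on O7 at the reactant end of the path and then -0.45 e on O7 at the transition state.

B: Is there any stop on the way?

A: According to the calculation, the path has a single stage, and along the path O7-C3 changes before C11-C2.

B: Then the energies. How are they counted?

A: Throughout, energies are given in free energy (low modes after Grimme, 1 atm) at ωB97M-V/def2-TZVP//B3LYP-D3(BJ)/def2-SVP in the gas phase, unless something else is named, and a barrier is counted from the reactant at its lowest located minimum. The calculation gives a barrier of 43.8 kcal/mol in free energy (low modes after Grimme, 1 atm) above the reactant at its lowest located minimum at ωB97M-V/def2-TZVP//B3LYP-D3(BJ)/def2-SVP in the gas phase. For the dienone against the ether it gives a reaction energy of 8.7 kcal/mol in free energy (low modes after Grimme, 1 atm) between the separate, relaxed molecules of the two sides at ωB97M-V/def2-TZVP//B3LYP-D3(BJ)/def2-SVP in the gas phase.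

B: Go through the guesses one at a time. The height?

A: On the height, the blind forecast of 40.0 kcal/mol for the barrier in free energy (low modes after Grimme, 1 atm) above the reactant at its lowest located minimum at ωB97M-V/def2-TZVP//B3LYP-D3(BJ)/def2-SVP in the gas phase came out 3.8 kcal/mol too low.

B: The place of the saddle point?

A: There, the blind forecast that the transition state would be central holds: the saddle point is central.

B: The new carbon-carbon contact?

A: For that distance, the blind forecast of 2.30 Å for C11-C2 at the transition state came out 0.03 Å too long, which counts as a hit.

B: And the carbon-oxygen distance?

A: For that one, the forecast of 1.95 Å for O7-C3 came out 0.28 Å too short.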